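`CC(C)(C(=O)C(F)(F)F)[C:3]#[CH:4].C[S:2][OH:1]`

Two bonds have to be made, C4-H1 and C3-S2, and one has to be broken, O1-H1, in this reaction: `CC(C)(C(=O)C(F)(F)F)[C:3]#[CH:4].C[S:2][OH:1]>>CC(C)(C(=O)C(F)(F)F)[C:3](=[CH2:4])[S@:2](C)=[O:1]`. The step drawn here, read from left to right, is a syn addition of a sulfenic acid to an alkyne over five centres, giving the vinyl sulfoxide. The alkyne `[CH:4]#[C:3]C(C)(C)C(=O)C(F)(F)F` is terminal: C4 carries one hydrogen, and C3 is bonded to a carbon bearing two methyl groups and a ketone carbonyl, whose other side carries a trifluoromethyl group. In the sulfenic acid `C[S:2][OH:1]`, S2 carries a methyl group and O1, and O1 carries H1. H1 passes from O1 to C4, and S2 attaches to C3, the alkyne carbon that bears the substituent. C4-C3 is triple in the alkyne and double in the product `[CH2:4]=[C:3]([S@:2](C)=[O:1])C(C)(C)C(=O)C(F)(F)F`. There C4 is a methylene end with the former H1 as one of its two hydrogens, and C3 carries S2 and the carbon with the two methyl groups. The sulfur-oxygen link, single in the acid, is drawn double in the sulfoxide, and S2, with its methyl group, O1 and C3, is drawn as a stereocentre of one defined configuration. The barriers told here are electronic energies, all at B3LYP-D3(BJ)/def2-SVP; the structures are the gas-phase ones throughout, and a solvent model is laid on them in single-point calculations; barriers are heights above the separated molecules. From the gas phase to a conductor-like polarizable continuum model of toluene this step's barrier goes from 3.6 kcal/mol to 6.0 kcal/mol, and the shift is +2.4 kcal/mol. With 338 steps of this class counted, a median shift of +1.8 kcal/mol is found, and a span of +1.4 kcal/mol to +2.1 kcal/mol for eight of ten; this step belongs to those counted and lies above that span. As for a further step of this class, the barrier in the gas phase plus 1.8 kcal/mol serves as the estimate of the one in the conductor-like model of toluene, in most cases within 0.4 kcal/mol, the farthest that the span runs from its median; what the margin covers is the shift's spread among the counted steps, not a model's error. With this step's own numbers the rule reads 3.6 kcal/mol plus 1.8 kcal/mol, or 5.4 kcal/mol; the calculation in the conductor-like model of toluene gives 6.0 kcal/mol; the two lie 0.6 kcal/mol apart, outside the margin; with nothing added the gap would be 2.4 kcal/mol.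

How often such an estimate holds was counted on some computed cases of the class; for further cases it may hold less often.

With the geometries unchanged, a better level, ωB97M-V/def2-TZVP, gives this step a gas-phase barrier of 10.7 kcal/mol.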